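What is the barrier of this step, given that one saddle point can be quoted as several different numbers?

Start from the drawing: `[CH3:8][OH:7].COC(=O)C[N:5]=[CH2:9]>>[CH2:8]=[O:7].COC(=O)C[NH:5][CH3:9]`. C8 carries the hydroxyl group O7-H7, and H8 is one of its hydrogens. N5 is double-bonded to the methylene end C9, and its other neighbour is a carbon bearing the ester group. H8-C8 and O7-H7 break, H8-C9 and H7-N5 form, C8-O7 rises to a double bond and C9-N5 drops to a single bond.

As drawn, from left to right, this step is an uncatalysed transfer of two hydrogens from an alcohol to an imine.

Before any energy, consider what a forecaster made of this. The forecaster reasoned that the barrier must pay for breaking a strong carbon-hydrogen bond and an oxygen-hydrogen bond with the new bonds only partly formed. It thought the ring geometry would force the hydride transfer to bend. The forecaster expected polar assistance from the oxygen lone pairs to ease the climb compared with a purely hydrocarbon transfer. For the overall balance, the forecaster reasoned that the alcohol's loss of two hydrogens would be strongly uphill and that the imine's gain of them would be strongly downhill. It judged the carbonyl pi bond stronger than the imine pi bond. The forecaster judged the two new bonds to hydrogen worth slightly less than the two bonds broken. It concluded that the two sides should nearly balance and that the step would be mildly uphill.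

Now to the energies. Barriers are counted from the separated molecules; unless something else is named they are given in electronic energy, in the gas phase, at ωB97M-V/def2-TZVP//B3LYP-D3(BJ)/def2-SVP. Our starting figure is a barrier in electronic energy above the separated molecules at ωB97M-V/def2-TZVP//B3LYP-D3(BJ)/def2-SVP in the gas phase that comes to 27.5 kcal/mol. The blind forecast of 38.0 kcal/mol for the barrier in electronic energy above the separated molecules at ωB97M-V/def2-TZVP//B3LYP-D3(BJ)/def2-SVP in the gas phase was 10.5 kcal/mol too high.

Take the kinds of energy one at a time. Zero-point energy is the vibrational energy that a molecule keeps even at absolute zero. With that term included, the same saddle point has a barrier in electronic energy with zero-point energy above the separated molecules at ωB97M-V/def2-TZVP//B3LYP-D3(BJ)/def2-SVP in the gas phase that comes to 26.6 kcal/mol. Going from electronic energy to electronic energy with zero-point energy at B3LYP-D3(BJ)/def2-SVP in the gas phase moves the barrier, counted from the separated molecules, by 1.0 kcal/mol, which counts as about the same.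

Enthalpy comes next, with a barrier in enthalpy above the separated molecules at ωB97M-V/def2-TZVP//B3LYP-D3(BJ)/def2-SVP in the gas phase that comes to 25.2 kcal/mol. Going from electronic energy to enthalpy at B3LYP-D3(BJ)/def2-SVP in the gas phase lowers the barrier, counted from the separated molecules, by 2.4 kcal/mol.

Free energy brings a barrier in free energy (harmonic, 1 atm) above the separated molecules at ωB97M-V/def2-TZVP//B3LYP-D3(BJ)/def2-SVP in the gas phase that comes to 39.4 kcal/mol. With the low modes treated apart, the figure is a barrier in free energy (low modes after Grimme, 1 atm) above the separated molecules at ωB97M-V/def2-TZVP//B3LYP-D3(BJ)/def2-SVP in the gas phase that comes to 39.2 kcal/mol. For the other standard state, the calculation has a barrier in free energy (harmonic, 1 M) above the separated molecules at ωB97M-V/def2-TZVP//B3LYP-D3(BJ)/def2-SVP in the gas phase that comes to 37.5 kcal/mol and a barrier in free energy (low modes after Grimme, 1 M) above the separated molecules at ωB97M-V/def2-TZVP//B3LYP-D3(BJ)/def2-SVP in the gas phase that comes to 37.3 kcal/mol.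

Then ask where the count begins. The two partners also form a complex, and that gives a second zero. From it we have a barrier in electronic energy above the complex of the two partners at ωB97M-V/def2-TZVP//B3LYP-D3(BJ)/def2-SVP in the gas phase that comes to 35.9 kcal/mol. The free energy counted from that complex shows a barrier in free energy (low modes after Grimme, 1 atm) above the complex of the two partners at ωB97M-V/def2-TZVP//B3LYP-D3(BJ)/def2-SVP in the gas phase that comes to 34.7 kcal/mol. Counted from the complex of the two partners the barrier in electronic energy at B3LYP-D3(BJ)/def2-SVP in the gas phase is 13.7 kcal/mol higher than counted from the separated molecules. Keep basis-set superposition in mind: with a double-zeta basis, partners that sit close use each other's basis functions, so the complex and the saddle point both come out a few kcal/mol too low relative to the separated molecules.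

Finally, consider where the step leads. The path ends with a reaction energy in electronic energy between the minima at the two ends of the path at ωB97M-V/def2-TZVP//B3LYP-D3(BJ)/def2-SVP in the gas phase that comes to -0.5 kcal/mol. Next comes a reaction energy in electronic energy between the minima at the two ends of the path at B3LYP-D3(BJ)/def2-SVP in the gas phase that comes to -0.6 kcal/mol. The two sides also show a reaction energy in electronic energy between the separate, relaxed molecules of the two sides at ωB97M-V/def2-TZVP//B3LYP-D3(BJ)/def2-SVP in the gas phase that comes to -6.3 kcal/mol. The blind forecast of 3.0 kcal/mol for the reaction energy in electronic energy between the separate, relaxed molecules of the two sides at ωB97M-V/def2-TZVP//B3LYP-D3(BJ)/def2-SVP in the gas phase was 9.3 kcal/mol too high.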